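`C[C:1](=O)[N:7]1C[CH2:2]1`

Which bonds between C1, H2, C2 and N7 have to be made and broken in `C[C:1](=O)[N:7]1C[CH2:2]1>>C[CH:1]=O.C1[N:7]=[CH:2]1`?

The class of this step gathers steps that start from one molecule, drawn from two public data sets and recomputed at one level, in each of which, as here, a carbon-hydrogen bond forms, a carbon-hydrogen bond breaks, a carbon-nitrogen bond breaks and a carbon-nitrogen single bond becomes a double bond. The sorting looks at the changing bonds and at which of them share an atom, at nothing beyond in the molecule; the members hold up to 10 non-hydrogen atoms.

What is the starting molecule? It is an aziridine bearing an acetyl group: a three-membered ring of N7, C2 and one further methylene carbon. N7 is the ring nitrogen, and its third bond runs to C1, the carbonyl carbon of the acetyl group. C1 carries a doubly bonded oxygen and a methyl group. C2 is a ring methylene carbon, and H2 is one of its two hydrogens.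

Which atoms exchange partners? C1-N7 breaks, which separates the acetyl group from the ring. C2-H2 breaks, and C1-H2 forms, with H2 bonded to the carbonyl carbon. N7-C2 rises to a double bond.

What is new in the products? One molecule is acetaldehyde, whose C1 now bears the former H2 beside its oxygen and methyl group. The other is an azirine, a three-membered ring with a carbon-nitrogen double bond, in which C2 bears one hydrogen and N7 has no substituent.

Which atoms meet in the saddle point? There, the reacting atoms C1, H2, C2 and N7 form a ring of four atoms.

The two barriers told here count from the minimum at the reactant end of the path; in this class one molecule passes through the saddle point; all at B3LYP-D3(BJ)/def2-SVP in the gas phase, the geometries and harmonic frequencies too. Zero-point energy is what a molecule's vibrations keep at absolute zero; a barrier takes in its change from starting point to saddle point. This step has an electronic barrier of 88.6 kcal/mol; with zero-point energy it stands at 84.5 kcal/mol: a correction of -4.1 kcal/mol. 83 of this class's steps give a median correction of -4.1 kcal/mol; their middle four fifths span -5.1 kcal/mol to -3.6 kcal/mol; the step told here lies inside that range. On a further step of the class take 4.1 kcal/mol off the electronic barrier and keep a margin of 1.0 kcal/mol: that held in at least four of five counted steps. On this step the rule predicts 84.5 kcal/mol, the calculation finds 84.5 kcal/mol, 0.0 kcal/mol away, inside the margin.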